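The groups next to the reacting carbons can be read straight from `C1CC1/[CH:5]=[CH:2]/[CH:8]=[CH2:7].C/[CH:6]=[CH:4]/[N+](=O)[O-]>>C[C@@H:6]1[CH2:7][CH:8]=[CH:2][C@H:5](C2CC2)[C@H:4]1[N+](=O)[O-]`. C5 carries a cyclopropyl group and is joined by its double bond to C2, while C7 is a bare methylene end. On the partner, C4 carries the nitro group and C6 a methyl group.

The step drawn here, read from left to right, is a Diels-Alder reaction.

Two bonds form, C7-C6 and C5-C4, and a ring of six carbons closes. C2-C5, C7-C8 and C6-C4 each drop to a single bond, and C8-C2 rises to a double bond. In the product, the nitro-bearing C4 stands between C5 and C6. At the saddle point the six reacting atoms form a ring, exo with respect to the nitro group.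

The forecaster reasoned that the nitro group should lower the empty orbital of the alkene. It reasoned that the cyclopropyl group should act as a mild donor and raise the filled orbital of the diene. It assumed that the diene would pay a little to adopt its s-cis form. The forecaster judged that these opposing terms would decide the height of the barrier. For the reaction energy, the forecaster reasoned that trading two pi bonds for two sigma bonds would release a great deal of energy. It expected part of that gain to be offset by lost conjugation in both partners and by the three adjacent substituents on the new ring.

For what follows, the level is ωB97M-V/def2-TZVP//B3LYP-D3(BJ)/def2-SVP in the gas phase, the energies are given in electronic energy and a barrier is counted from the separated molecules, unless something else is named. The calculation gives a barrier of 16.5 kcal/mol at ωB97M-V/def2-TZVP//B3LYP-D3(BJ)/def2-SVP in the gas phase, in electronic energy, above the separated molecules. The blind forecast of 19.0 kcal/mol for the barrier in electronic energy above the separated molecules at ωB97M-V/def2-TZVP//B3LYP-D3(BJ)/def2-SVP in the gas phase proved 2.5 kcal/mol too high.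

That number depends on its starting point. The second possible zero is the complex that the two molecules form. From this start the climb comes out as a barrier of 20.0 kcal/mol at ωB97M-V/def2-TZVP//B3LYP-D3(BJ)/def2-SVP in the gas phase, in electronic energy, above the complex of the two partners. Counted from the complex of the two partners the barrier in electronic energy at B3LYP-D3(BJ)/def2-SVP in the gas phase is 6.3 kcal/mol higher than counted from the separated molecules. The depth of the complex is no sharp number here: in a double-zeta basis close partners borrow each other's basis functions, and that lowers both the complex and the transition state by a few kcal/mol against the separated molecules.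

The structures can also stay fixed while the method changes. Level after level on the same structures (the saddle point and the minima on both sides, from B3LYP-D3(BJ)/def2-SVP), the barrier in electronic energy above the separated molecules in the gas phase reads 7.6 kcal/mol at B3LYP-D3(BJ)/def2-SVP, 10.7 kcal/mol at M06-2X/6-31G(d), 10.0 kcal/mol at PBE0-D3(BJ)/def2-TZVP, 13.8 kcal/mol at ωB97X-D/6-311+G(d,p) and 16.5 kcal/mol at ωB97M-V/def2-TZVP. Each shift below starts from the level of the geometry. Going from B3LYP-D3(BJ)/def2-SVP to M06-2X/6-31G(d)//B3LYP-D3(BJ)/def2-SVP, in electronic energy in the gas phase, raises the barrier, counted from the separated molecules, by 3.1 kcal/mol. Next, going from B3LYP-D3(BJ)/def2-SVP to PBE0-D3(BJ)/def2-TZVP//B3LYP-D3(BJ)/def2-SVP, in electronic energy in the gas phase, raises the barrier, counted from the separated molecules, by 2.4 kcal/mol. Finally, going from B3LYP-D3(BJ)/def2-SVP to ωB97X-D/6-311+G(d,p)//B3LYP-D3(BJ)/def2-SVP, in electronic energy in the gas phase, raises the barrier, counted from the separated molecules, by 6.2 kcal/mol.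

A continuum solvent comes last. For toluene, at B3LYP-D3(BJ)/def2-SVP, in electronic energy, a conductor-like polarizable continuum model of toluene in place of the gas phase moves the barrier, counted from the separated molecules, by 0.4 kcal/mol: the two values count as about the same, and at B3LYP-D3(BJ)/def2-SVP, in electronic energy, the SMD (solvation model based on density) continuum model of toluene in place of the gas phase raises the barrier, counted from the separated molecules, by 1.2 kcal/mol. For acetonitrile, at B3LYP-D3(BJ)/def2-SVP, in electronic energy, a conductor-like polarizable continuum model of acetonitrile in place of the gas phase moves the barrier, counted from the separated molecules, by 0.4 kcal/mol: the two values count as about the same, and at B3LYP-D3(BJ)/def2-SVP, in electronic energy, the SMD (solvation model based on density) continuum model of acetonitrile in place of the gas phase moves the barrier, counted from the separated molecules, by 0.9 kcal/mol: the two values count as about the same.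

The step leads on to the cyclohexene ring of the product. The path ends with a reaction energy of -45.0 kcal/mol at ωB97M-V/def2-TZVP//B3LYP-D3(BJ)/def2-SVP in the gas phase, in electronic energy, between the minima at the two ends of the path. The geometry's own method gives a reaction energy of -39.6 kcal/mol at B3LYP-D3(BJ)/def2-SVP in the gas phase, in electronic energy, between the minima at the two ends of the path. The free molecules show a reaction energy of -48.5 kcal/mol at ωB97M-V/def2-TZVP//B3LYP-D3(BJ)/def2-SVP in the gas phase, in electronic energy, between the separate, relaxed molecules of the two sides. The blind forecast of -36.0 kcal/mol for the reaction energy in electronic energy between the separate, relaxed molecules of the two sides at ωB97M-V/def2-TZVP//B3LYP-D3(BJ)/def2-SVP in the gas phase proved 12.5 kcal/mol too high.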